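The bonds to make, as drawn in `[CH:7]#[N+:8][NH-:5].O=[N+]([O-])c1ccc(C[C:6]#[CH:2])cc1>>O=[N+]([O-])c1ccc(C[c:6]2[nH:5][n:8][cH:7][cH:2]2)cc1`: C7-C2 and N5-C6. No bond has to break outright in the drawing. C7-N8 is a triple bond in `C#[N+][NH-]` and C2-C6 is a triple bond in `C#CCc1ccc([N+](=O)[O-])cc1`, and both end up as ring bonds in the product.

Reading the small partner: C7 carries one hydrogen and is triply bonded to N8, N8 is the middle atom with the formal plus charge, and N5 carries one hydrogen and the formal minus charge. So C7 and N5 are the two ends that have to find new partners. In the alkyne, C2 is the terminal carbon with its hydrogen, and C6 carries the methylene group leading to the nitro-substituted benzene ring. That ring and its nitro group stand outside the new bonds. Either end of one molecule can meet either end of the other, so the same pair has two ways to build a ring of five atoms from C7, N8, N5, C6 and C2.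

One way is the pairing above, which gives `O=[N+]([O-])c1ccc(C[c:6]2[nH:5][n:8][cH:7][cH:2]2)cc1`. Here C6 ends up bonded to N5, and that is the substituted carbon at nitrogen path. The other way, `[CH:7]#[N+:8][NH-:5].O=[N+]([O-])c1ccc(C[C:6]#[CH:2])cc1>>O=[N+]([O-])c1ccc(C[c:6]2[cH:7][n:8][nH:5][cH:2]2)cc1`, makes C7-C6 and N5-C2 and gives `O=[N+]([O-])c1ccc(C[c:6]2[cH:7][n:8][nH:5][cH:2]2)cc1`. Here C6 has carbon on both sides in the ring, and that is the substituted carbon at carbon path. In both products N5 keeps its hydrogen and stays next to N8.

Open questions for later me: how high is each transition state above the two separate molecules? Does one new bond run ahead of the other on either path? Where do the two transition states differ, if they do at all?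

A note on terms before going to the transition states: by bond order is meant the Wiberg bond order in the IAO basis, by charge the IAO charge, at B3LYP-D3(BJ)/def2-SVP. On both paths the reacting atoms form a ring of five atoms at the transition state.

Take the substituted carbon at nitrogen path. C7-C2 stands at 19% of its change in bond order at the transition state of the substituted carbon at nitrogen path, and N5-C6 stands at 14% of its change in bond order. Does either bond run ahead here? In the calculation, at the transition state of the substituted carbon at nitrogen path, C7-C2 and N5-C6 are about equally far along.

Now the substituted carbon at carbon path, same questions. C7-C6 stands at 18% of its change in bond order at the transition state of the substituted carbon at carbon path, and N5-C2 stands at 17% of its change in bond order. For this pair of bonds, C7-C6 and N5-C2 are about equally far along at the transition state of the substituted carbon at carbon path.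

Energies next, and one convention for them: the setting, unless another is named: electronic energy, ωB97M-V/def2-TZVP//B3LYP-D3(BJ)/def2-SVP, the gas phase, with a barrier measured from the separated molecules. Both paths start from the same two molecules, so their heights can stand side by side. Computed for the pair, going from the substituted carbon at nitrogen path to the substituted carbon at carbon path raises the barrier in electronic energy above the separated molecules at ωB97M-V/def2-TZVP//B3LYP-D3(BJ)/def2-SVP in the gas phase by 1.7 kcal/mol, from 7.5 kcal/mol to 9.2 kcal/mol. For the verdict, the substituted carbon at nitrogen path is favoured over the substituted carbon at carbon path, of the paths computed. Placed along the reaction coordinate, the transition state is early in both paths. On the product side, the reaction energy in electronic energy between the separate, relaxed molecules of the two sides at ωB97M-V/def2-TZVP//B3LYP-D3(BJ)/def2-SVP in the gas phase on the substituted carbon at nitrogen path, -111.7 kcal/mol, is lower than that on the substituted carbon at carbon path, -110.4 kcal/mol.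

What tells the two transition states apart? Each new bond joins one end of each partner, so four atoms are worth checking: C7, N5, C2 and C6. Begin with the carbon end of the small partner: the charge on C7 at the transition state of the substituted carbon at nitrogen path, -0.14 e, and that at the transition state of the substituted carbon at carbon path, -0.15 e, are about the same. For the nitrogen end the calculation has N5 with a charge of -0.37 e at the transition state of the substituted carbon at nitrogen path, beside N5 with a charge of -0.35 e at the transition state of the substituted carbon at carbon path. The terminal alkyne carbon shows up as C2 with a charge of -0.24 e at the transition state of the substituted carbon at nitrogen path, beside C2 with a charge of -0.21 e at the transition state of the substituted carbon at carbon path. The alkyne carbon with the substituent comes out as C6 with a charge of -0.02 e at the transition state of the substituted carbon at nitrogen path, beside C6 with a charge of -0.06 e at the transition state of the substituted carbon at carbon path.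

One further pair of barriers to keep beside these: the barrier in electronic energy above the separated molecules at B3LYP-D3(BJ)/def2-SVP in the gas phase on the substituted carbon at nitrogen path, 4.1 kcal/mol, is lower than that on the substituted carbon at carbon path, 6.2 kcal/mol.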